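Start with what you can see on the board. In `C[CH2:7][OH:4]`, C7 carries a methyl group, H7 and O4, and O4 carries H4. In `COc1ccccc1[C:3](C(F)F)=[O:9]`, C3 is double-bonded to O9 and carries a difluoromethyl group and an aryl ring. That ring has a methoxy group on the carbon next to the one joined to C3. Now write the whole step: `C[CH2:7][OH:4].COc1ccccc1[C:3](C(F)F)=[O:9]>>C[CH:7]=[O:4].COc1ccccc1[C@H:3](C(F)F)[OH:9]`.

As drawn, from left to right, this step is an uncatalysed transfer of two hydrogens from an alcohol to a carbonyl group.

Which bonds must change? H7-C3 and H4-O9 form, while H7-C7 and O4-H4 break. C7-O4 rises to a double bond, and C3-O9 drops to a single bond.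

How hard should that be? The forecaster reasoned that a negatively charged hydrogen would have to cross a neutral ring of atoms with no metal or acid to polarise the carbonyl. The forecaster argued that the H7-C7 bond would be strong. It expected the difluoromethyl group to help only somewhat. The forecaster concluded that the step would be intrinsically costly.

And the balance of the two sides? The forecaster reasoned that trading a ketone and a primary alcohol for an aldehyde and a secondary alcohol would normally carry a penalty. It expected the difluoromethyl group and a twisted aryl ring to destabilise this ketone. It also expected an internal contact to help the product alcohol. The forecaster concluded that the balance should tip slightly toward the products.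

Now to the calculation. Unless the sentence names something else, read every energy as electronic energy at ωB97M-V/def2-TZVP on geometries from B3LYP-D3(BJ)/def2-SVP in the gas phase and every barrier as measured from the separated molecules. The saddle point stands at a barrier of 24.6 kcal/mol in electronic energy above the separated molecules at ωB97M-V/def2-TZVP//B3LYP-D3(BJ)/def2-SVP in the gas phase. The blind forecast of 38.0 kcal/mol for the barrier in electronic energy above the separated molecules at ωB97M-V/def2-TZVP//B3LYP-D3(BJ)/def2-SVP in the gas phase proved 13.4 kcal/mol too high.

What happens when you go beyond the bare electronic energy? The next kind of energy brings a barrier of 21.3 kcal/mol in electronic energy with zero-point energy above the separated molecules at ωB97M-V/def2-TZVP//B3LYP-D3(BJ)/def2-SVP in the gas phase.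

The enthalpy of activation is the heat you must supply at constant pressure to take the separated molecules up to the saddle point. For this step you get a barrier of 20.6 kcal/mol in enthalpy above the separated molecules at ωB97M-V/def2-TZVP//B3LYP-D3(BJ)/def2-SVP in the gas phase.

And free energy? Here you meet a barrier of 33.7 kcal/mol in free energy (harmonic, 1 atm) above the separated molecules at ωB97M-V/def2-TZVP//B3LYP-D3(BJ)/def2-SVP in the gas phase. Treat the low modes differently and you arrive at a barrier of 34.5 kcal/mol in free energy (low modes after Grimme, 1 atm) above the separated molecules at ωB97M-V/def2-TZVP//B3LYP-D3(BJ)/def2-SVP in the gas phase. Move to the other standard state and the harmonic treatment gives a barrier of 31.8 kcal/mol in free energy (harmonic, 1 M) above the separated molecules at ωB97M-V/def2-TZVP//B3LYP-D3(BJ)/def2-SVP in the gas phase, while the low-mode treatment gives a barrier of 32.6 kcal/mol in free energy (low modes after Grimme, 1 M) above the separated molecules at ωB97M-V/def2-TZVP//B3LYP-D3(BJ)/def2-SVP in the gas phase.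

Where does the step lead? The calculation finds a -6.6 kcal/mol reaction energy in electronic energy between the minima at the two ends of the path at ωB97M-V/def2-TZVP//B3LYP-D3(BJ)/def2-SVP in the gas phase. The geometry level has a -5.4 kcal/mol reaction energy in electronic energy between the minima at the two ends of the path at B3LYP-D3(BJ)/def2-SVP in the gas phase. The free molecules show a -4.8 kcal/mol reaction energy in electronic energy between the separate, relaxed molecules of the two sides at ωB97M-V/def2-TZVP//B3LYP-D3(BJ)/def2-SVP in the gas phase. The blind forecast of -3.0 kcal/mol for the reaction energy in electronic energy between the separate, relaxed molecules of the two sides at ωB97M-V/def2-TZVP//B3LYP-D3(BJ)/def2-SVP in the gas phase proved 1.8 kcal/mol too high, which counts as a hit.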